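What could the forecaster see? The two drawn structures, the list of bonds that change, the method and the medium. What not? Any number from the calculation. I keep that line sharp before I go on.

I read the structures myself. The reactant is `C=[C:1]([CH:7]=O)/[C:8](O)=[CH:9]\N`. The product is `C=[C:1]=[C:8](O)[CH:9](N)[CH:7]=O`. C7 is the carbon of the formyl group. In the reactant it is bonded to C1. In the product it is bonded to C9, which also bears the amino group. C8 bears the hydroxyl group and stands between C1 and C9. The bond C1-C7 breaks. The bond C7-C9 forms. The bond C8-C1 rises to a double bond. The bond C8-C9 drops to a single bond. The reacting atoms C1, C8, C9 and C7 make a ring of four atoms at the saddle point. One molecule on each side.

Now the forecaster's reasoning. The forecaster pictured C7 held between C1 and C9 with both bonds partially made. It reasoned, mistakenly, that the amino group would make C9 reach for the carbonyl carbon C7; the carbon that this amino group makes nucleophilic is the far one of the double bond, C8. It thought the hydroxyl group on C8 should help as the bond from C1 to C7 loosens. The forecaster argued that the tight four-membered arrangement would still be costly. It reasoned that the product should give up the conjugation of the aldehyde for an allene. The forecaster concluded that the product would lie above the reactant, so it expected a late transition state. It expected the breaking bond to be stretched more than the forming bond is long, and it guessed a barrier of the kind it thought typical for carbon shifts of this sort.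

I turn to the calculation, geometry before anything else. The saddle point shows 2.01 Å for C7-C9 and 2.03 Å for C1-C7 at the transition state. I set the two beside each other: C7-C9 at the transition state, 2.01 Å, and C1-C7, 2.03 Å, are about the same.

Next I ask how strong each contact is. A word on terms: by bond order is meant the Wiberg bond order in the IAO basis, by charge the IAO charge, at B3LYP-D3(BJ)/def2-SVP on the data set's geometries. The calculation gives a bond order of 0.41 for C7-C9 at the transition state and a bond order of 0.42 for C1-C7. The two bonds through C8 come next, with a bond order of 1.22 for C8-C1 and a bond order of 1.21 for C8-C9. On how far each has come: C7-C9 stands at 42% of its change in bond order, and C1-C7 stands at 58% of its change in bond order. I also note that on average the two forming and breaking bonds stand at 50% of their change in bond order. The calculation also gives a synchronicity of 0.85 at the transition state. For the migrating carbon it gives a charge of 0.22 e on C7 at the transition state, and for its two partners a charge of -0.16 e on C1 and a charge of -0.10 e on C9.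

Now I need energies, and a convention for them: barriers are counted from the reactant as the data set optimised it on its own; unless something else is named they are given in electronic energy, in the gas phase, at B3LYP-D3/TZVP. The energies are the RGD1 data set's own, at B3LYP-D3/TZVP; the set assigned the saddle point to this reaction with a trained classifier and reports no path followed from it at a DFT level; bond orders and charges are ours, at B3LYP-D3(BJ)/def2-SVP on the data set's geometries. For the climb the calculation gives a barrier of 68.8 kcal/mol in electronic energy at B3LYP-D3/TZVP in the gas phase (above the reactant as the data set optimised it on its own). Between the two sides it gives a reaction energy of 22.1 kcal/mol in electronic energy at B3LYP-D3/TZVP in the gas phase (between the molecules of the two sides, each as the data set optimised it on its own). For the way back it gives a 46.7 kcal/mol reverse barrier in electronic energy at B3LYP-D3/TZVP in the gas phase (above the product as the data set optimised it on its own).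

I go through the guesses one at a time. On the forming bond: the blind forecast of 2.05 Å for C7-C9 at the transition state came out 0.04 Å too long, which counts as a hit. On the breaking bond: the forecast of 2.15 Å for C1-C7 came out 0.12 Å too long, which counts as a hit. On the place of the saddle point between the two sides: the blind forecast that the transition state would be late does not hold: this is a central transition state. On the height: the blind forecast of 38.0 kcal/mol for the barrier in electronic energy at B3LYP-D3/TZVP in the gas phase (above the reactant as the data set optimised it on its own) came out 30.8 kcal/mol too low.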